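Where along its path does the saddle point of the step below lie, and where does that place stand among the steps of its class? At the reactant end of the path, before any bond has started to change, the step is drawn as `COC(=O)[C:8]1=[C:9](c2cccc(Cl)c2)[N:3](C)[C:7](=[O:1])[C:4]1=[O:2]>>COC(=O)[C:8](/[C:9](c1cccc(Cl)c1)=[N:3]/C)=[C:4]=[O:2].[C-:7]#[O+:1]`. As drawn, from left to right, this step is a loss of carbon monoxide from a pyrrole-2,3-dione to an imidoylketene.

The reactant is one five-membered ring of N3, C7, C4, C8 and C9. Going round it, N3 is bonded to C7 and to C9, C7 to C4, C4 to C8, and C8 to C9 by the ring's one carbon-carbon double bond. C7 carries O1 as a carbonyl oxygen and C4 carries O2 in the same way, so the two carbonyl groups are neighbours, joined by C7-C4. Three atoms of the ring bear groups. N3 bears a methyl group and is the amide nitrogen of the C7 carbonyl. C9, next to N3, bears a phenyl ring with chlorine at its meta position. C8, next to C4, bears the methyl ester group through the ester's carbonyl carbon. C7 and C4 bear nothing beyond their oxygens and their ring bonds.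

Now the bonds. Both bonds that break belong to C7: N3-C7 breaks and C7-C4 breaks. That frees C7 with O1 as carbon monoxide, and C7-O1 rises to a triple bond. No bond forms between atoms that were apart in the reactant. What is left of the ring is the open chain N3, C9, C8, C4, O2, and along it the bonds change their order. N3-C9 rises to a double bond, so N3, with its methyl group, and C9, with its chlorophenyl ring, make the imine end of the product. C8-C9 drops to a single bond. C4-C8 rises to a double bond, so C4 stands between C8 and O2 as the middle carbon of the ketene end. The ester group stays on C8, which now joins the imine carbon C9 to the ketene carbon C4. The chlorophenyl ring stays on C9 and the methyl group on N3, and none of their bonds is among those that change.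

A bond's progress is the share made of its change in Wiberg bond order from end to end of the path; the energies, electronic, in the gas phase, at B3LYP-D3(BJ)/def2-SVP, count from the minimum at the reactant end of the path. 45.4 kcal/mol is the barrier, +35.8 kcal/mol the reaction energy. The saddle point has N3-C7 at 2.10 Å (bond order 0.30) and C7-C4 at 2.27 Å (bond order 0.24). There the two breaking bonds have come 73% of their way on the mean; in its class, 49 steps computed alike, the median is 75% and eight of ten lie between 71% and 78%: this step lies inside that span. Cut in two at their median reaction energy, +39.7 kcal/mol, these steps part so: the less uphill half has its saddle points at a median of 73%, the other half at 75%: in this class the bonds have come less far at the saddle points of the less uphill steps; this step is of the less uphill half. The 87 classes computed alike, cut in three by their median reaction energies: in the most downhill third (-107.9 kcal/mol to -31.5 kcal/mol) the classes' saddle points lie at a median of 27%, in the middle third at 39%, in the third at the uphill end (-9.5 kcal/mol to +39.7 kcal/mol) at 51%; this step's class, at +39.7 kcal/mol, is of the last third; for related steps textbooks know this direction, the more downhill the earlier the saddle point, as the Hammond postulate. In this step's class the bonds have come within 4 points of the class's median in eight of ten or more of the steps: so much to allow for on a next step of the class; less far the less uphill that next step is. For steps of this kind the more reliable ωB97M-V/def2-TZVP puts the reaction energy about 9 kcal/mol lower than B3LYP-D3(BJ)/def2-SVP does, which would make it about +27 kcal/mol for this step. At ωB97M-V/def2-TZVP the median reaction energy for this step's class would be about +31 kcal/mol in place of +39.7 kcal/mol.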